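What does a phenyl group, put in the place of an ethyl group on a nitrogen beside a reacting carbon, do to the barrier of a ring closure, and what changes at its transition state? The phenyl member is drawn as `FC(F)(F)[C:9]#[N+:8][S-:6].CN(c1ccccc1)[C:3]#[N:1]>>CN(c1ccccc1)[c:3]1[s:6][n:8][c:9](C(F)(F)F)[n:1]1`. Its cyano partner is `CN([C:3]#[N:1])c1ccccc1`; the ethyl member uses `CCN(C)[C:3]#[N:1]` and the same trifluoromethyl partner, `FC(F)(F)[C:9]#[N+:8][S-:6]`. Everything else in the two reactions is identical. Two bonds form as drawn: C9-N1 joins the carbon that bears the trifluoromethyl group to the cyano nitrogen, and S6-C3 joins the sulfur to the cyano carbon. The ring of the product has five atoms. The varied group sits on the amino nitrogen, and that nitrogen is bonded to C3, an atom that gains a bond. The change itself lies outside the reacting atoms, separated from C3 by that one nitrogen.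

Three matters stay open. How high is the barrier in each member? What happens at each transition state, bond by bond? Where does each step end?

The level is ωB97M-V/def2-TZVP//B3LYP-D3(BJ)/def2-SVP in the gas phase and the energies are given in electronic energy, unless something else is named; a barrier is counted from the separated molecules. The opening answer concerns the whole pair: in the calculation, from the ethyl member to the phenyl member the barrier in electronic energy above the separated molecules at ωB97M-V/def2-TZVP//B3LYP-D3(BJ)/def2-SVP in the gas phase goes up by 3.8 kcal/mol, from 1.4 kcal/mol to 5.2 kcal/mol. Beside this stands a second pair of barriers: the barrier in electronic energy above the separated molecules at B3LYP-D3(BJ)/def2-SVP in the gas phase for the phenyl member, 1.7 kcal/mol, is higher than that for the ethyl member, -2.5 kcal/mol.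

Charges are IAO charges and bond orders are Wiberg bond orders in the IAO basis, at B3LYP-D3(BJ)/def2-SVP. Turning to the two saddle points, the transition state is early in both members. The amino nitrogen is bonded to C3, and the inquiry into the new bonds begins at S6-C3, then passes to C9-N1. The two members are about the same in the share of its change in bond order that C9-N1 has made, the share of its change in bond order that S6-C3 has made, the charge on C9 and the charge on N1, all at the transition state. Within the ethyl member, the two new bonds can also be set against each other: at the transition state of the ethyl member, C9-N1 is further along than S6-C3.

Where does each step end, once the ring is closed? The reaction energy in electronic energy between the separate, relaxed molecules of the two sides at ωB97M-V/def2-TZVP//B3LYP-D3(BJ)/def2-SVP in the gas phase for the phenyl member, -74.1 kcal/mol, is higher than that for the ethyl member, -76.4 kcal/mol.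

Back at the transition states, the two atoms of S6-C3 remain to be read in both members. C3 carries a charge of 0.26 e on C3 at the transition state of the ethyl member, beside a charge of 0.24 e on C3 at the transition state of the phenyl member. At the sulfur end, the charge on S6 at the transition state of the phenyl member, -0.10 e, is more positive than that at the transition state of the ethyl member, -0.16 e. Does the charge on S6 go along with the barrier in this pair? In this pair the lower barrier in electronic energy above the separated molecules at ωB97M-V/def2-TZVP//B3LYP-D3(BJ)/def2-SVP in the gas phase goes with the more negative charge on S6 at the transition state.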